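Two bonds have to form and two have to break in `CC[C:5]1=[CH:2][CH:11]=[C:4](C)[CH2:1][CH2:12]1.[CH:13]#[CH:7]>>CC[c:5]1[cH:2][cH:11][c:4](C)[cH:1][cH:12]1.[CH2:13]=[CH2:7]`: H1-C13 and H12-C7 form, H1-C1 and C12-H12 break. As drawn, from left to right, this step is a transfer of two hydrogens from a cyclohexadiene to an alkyne, drawn as one step.

The six-membered ring of `CC[C:5]1=[CH:2][CH:11]=[C:4](C)[CH2:1][CH2:12]1` carries an ethyl group on C5 and a methyl group on C4. C1 and C12 are neighbours in that ring, and neither of them takes part in a ring double bond. H1 is bonded to C1 and H12 to C12. Both hydrogens end up on the two carbons of `[CH:13]#[CH:7]`, the former H1 on C13 and the former H12 on C7, and that molecule leaves as `C=C`. The ring leaves as `CC[c:5]1[cH:2][cH:11][c:4](C)[cH:1][cH:12]1`, and C1-C12 gains double-bond character in it.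

How high is the saddle point between these two ends? Any answer needs a convention: unless something else is named, barriers are counted from the separated molecules and given in electronic energy, in the gas phase, at ωB97M-V/def2-TZVP//B3LYP-D3(BJ)/def2-SVP. On that count, the climb comes out as a 33.8 kcal/mol barrier in electronic energy above the separated molecules at ωB97M-V/def2-TZVP//B3LYP-D3(BJ)/def2-SVP in the gas phase.

From where else can the count begin? The two partners also form a complex, a minimum of its own at the reactant end of the path. From that minimum, the same saddle point stands at a 36.9 kcal/mol barrier in electronic energy above the complex of the two partners at ωB97M-V/def2-TZVP//B3LYP-D3(BJ)/def2-SVP in the gas phase.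

How far apart do the two zeros lie at the level of the geometries? Counted from the complex of the two partners the barrier in electronic energy at B3LYP-D3(BJ)/def2-SVP in the gas phase is 4.2 kcal/mol higher than counted from the separated molecules. The depth of the complex is no sharp number here: in a double-zeta basis close partners borrow each other's basis functions, and that lowers both the complex and the transition state by a few kcal/mol against the separated molecules.

The next question leaves the zero alone and returns to the separated molecules. What do other levels make of the same structures? One set of structures, the saddle point and the minima on both sides as optimised at B3LYP-D3(BJ)/def2-SVP, gives a barrier in electronic energy above the separated molecules in the gas phase of 23.1 kcal/mol at B3LYP-D3(BJ)/def2-SVP, 23.2 kcal/mol at PBE0-D3(BJ)/def2-TZVP, 28.1 kcal/mol at ωB97X-D/def2-SVP, 31.3 kcal/mol at ωB97X-D/def2-TZVP and 33.8 kcal/mol at ωB97M-V/def2-TZVP.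

Three shifts against the level of the geometries come next. For the first, going from B3LYP-D3(BJ)/def2-SVP to PBE0-D3(BJ)/def2-TZVP//B3LYP-D3(BJ)/def2-SVP, in electronic energy in the gas phase, moves the barrier, counted from the separated molecules, by 0.1 kcal/mol: the two values count as about the same. For the second, going from B3LYP-D3(BJ)/def2-SVP to ωB97X-D/def2-SVP//B3LYP-D3(BJ)/def2-SVP, in electronic energy in the gas phase, raises the barrier, counted from the separated molecules, by 5.0 kcal/mol. For the third, going from B3LYP-D3(BJ)/def2-SVP to ωB97X-D/def2-TZVP//B3LYP-D3(BJ)/def2-SVP, in electronic energy in the gas phase, raises the barrier, counted from the separated molecules, by 8.2 kcal/mol.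

Does a surrounding continuum change the count? Going from the gas phase to a conductor-like polarizable continuum model of acetonitrile at B3LYP-D3(BJ)/def2-SVP, in electronic energy, raises the barrier, counted from the separated molecules, by 1.1 kcal/mol. With the second model of that solvent, going from the gas phase to the SMD (solvation model based on density) continuum model of acetonitrile at B3LYP-D3(BJ)/def2-SVP, in electronic energy, raises the barrier, counted from the separated molecules, by 1.2 kcal/mol. For the other solvent, going from the gas phase to a conductor-like polarizable continuum model of toluene at B3LYP-D3(BJ)/def2-SVP, in electronic energy, moves the barrier, counted from the separated molecules, by 0.6 kcal/mol: the two values count as about the same. With its second model, going from the gas phase to the SMD (solvation model based on density) continuum model of toluene at B3LYP-D3(BJ)/def2-SVP, in electronic energy, moves the barrier, counted from the separated molecules, by 0.8 kcal/mol: the two values count as about the same.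

Where does the step lead? The step has a -52.6 kcal/mol reaction energy in electronic energy between the minima at the two ends of the path at B3LYP-D3(BJ)/def2-SVP in the gas phase. The step shows a -48.0 kcal/mol reaction energy in electronic energy between the minima at the two ends of the path at ωB97M-V/def2-TZVP//B3LYP-D3(BJ)/def2-SVP in the gas phase.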